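`CC(=O)[N-:5]/[N+:8](C)=[N:4]/C(F)(F)F.N#CC[C:9]#[CH:2]`

Notes to self on this one. Five atoms make up the ring in which the bonds change: N5, N8 and N4 from one partner, C9 and C2 from the other. The reaction as drawn: `CC(=O)[N-:5]/[N+:8](C)=[N:4]/C(F)(F)F.N#CC[C:9]#[CH:2]>>CC(=O)[N:5]1[N:8](C)[N:4](C(F)(F)F)[C:9](CC#N)=[CH:2]1`. As drawn, from left to right, this step is a 1,3-dipolar cycloaddition of an azimine to an alkyne.

Reading the left side. N5 carries the negative formal charge and an acetyl group. N8 carries the positive formal charge and a methyl group, and it is double-bonded to N4, which holds the trifluoromethyl group. On the alkyne, C2 is the terminal carbon with its hydrogen, and C9 bears a methylene that leads to the cyano group.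

Now the right side. Two bonds form, N4-C9 and N5-C2, so the ring closes and runs N5, N8, N4, C9, C2, with N8 and its methyl group in the middle of the three nitrogens. N4-N8 drops to a single bond. C9-C2 was drawn triple and is drawn double in the ring. N5-N8 is drawn single on both sides. The formal charges are gone on the right. The acetyl, trifluoromethyl and cyano groups all stay outside the ring, and none of their bonds is drawn to change.

Conventions for everything below: energies are given in electronic energy at B3LYP-D3(BJ)/def2-SVP in the gas phase, unless something else is named, and a barrier is counted from the complex of the two partners. Also, the charges are IAO charges and the bond orders are of Wiberg's kind, in the IAO basis.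

How far apart do N4 and C9, and N5 and C2, stand on the way up? 25% into the stretch of the path in which the bonds change, the electronic energy at B3LYP-D3(BJ)/def2-SVP in the gas phase stands at 13.3 kcal/mol above the complex of the two partners; N4-C9 is 2.48 Å long (bond order 0.12), N5-C2 is 2.35 Å long (0.14).

Where does the transition state lie? The transition state lies at 44% of the stretch of the path in which the bonds change. Judged by how far the bond changes have come, the transition state is early.

How high is that saddle point? The calculation gives a barrier of 16.0 kcal/mol in electronic energy above the complex of the two partners at B3LYP-D3(BJ)/def2-SVP in the gas phase. Right beside it stands a barrier of 20.8 kcal/mol in electronic energy above the complex of the two partners at ωB97M-V/def2-TZVP//B3LYP-D3(BJ)/def2-SVP in the gas phase. The path has a single stage.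

What do N4-C9 and N5-C2 look like on the other side of the saddle point? 75% into the stretch of the path in which the bonds change, the electronic energy at B3LYP-D3(BJ)/def2-SVP in the gas phase stands at 1.7 kcal/mol below the complex of the two partners; N4-C9 is 1.92 Å long (bond order 0.67), N5-C2 is 1.66 Å long (0.85). The point at 75% of that stretch is not the path's end: its energy stands 49.4 kcal/mol above the minimum at the product end of the path. The step has a reaction energy in electronic energy between the minima at the two ends of the path at B3LYP-D3(BJ)/def2-SVP in the gas phase that comes to -51.1 kcal/mol.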